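`O=c1o[cH:1][cH:4][cH:5][cH:2]1.CC(C)/[CH:7]=[CH:8]/[N+](=O)[O-]`

Which bonds between C1, C2, C7 and C8 have to be made, and which double bonds are lost, in `O=c1o[cH:1][cH:4][cH:5][cH:2]1.CC(C)/[CH:7]=[CH:8]/[N+](=O)[O-]>>CC(C)[C@@H:7]1[C@@H:1]2OC(=O)[C@@H:2]([CH:5]=[CH:4]2)[C@H:8]1[N+](=O)[O-]`? As drawn, from left to right, this step is a Diels-Alder reaction of a 2-pyrone with an alkene. Two bonds form, C2-C8 and C1-C7, and each joins a ring carbon of one molecule to an alkene carbon of the other. No pair of atoms bonded on the reactant side comes apart on the product side; what goes is three double bonds. In the drawn pyrone, C4-C1 and C2-C5 each drop to a single bond, and C8-C7 drops to a single bond in the alkene. C5-C4, a single bond between the two ring double bonds, rises to a double bond.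

The first reactant is the pyrone, a six-membered ring that runs from the carbonyl carbon through the ring oxygen to C1, C4, C5 and C2, and then back to the carbonyl carbon. C1 carries the ring oxygen as its neighbour, and C2 carries the carbonyl carbon. The second reactant is an open-chain nitroalkene, drawn trans across its double bond. C7 bears an isopropyl group, and C8 bears a nitro group.

The one product is a bicyclic lactone with C1 and C2 as its bridgeheads. Three bridges of two atoms each link them: C4 and C5; the ring oxygen and the carbonyl carbon; C7 and C8. C1, C2, C7 and C8 are each drawn as stereocentres in the product.

Each reaction energy is taken between the separate, relaxed molecules of the two sides; the two levels differ in how the energy is computed, not in the structures: the geometries are those of B3LYP-D3(BJ)/def2-SVP; all energies are electronic energies in the gas phase. This step's reaction energy is -25.4 kcal/mol at M06-2X/def2-TZVP and -29.8 kcal/mol at ωB97M-V/def2-TZVP; the shift is -4.4 kcal/mol. Over 317 counted steps of this class, the shift has its median at -4.1 kcal/mol; -4.7 kcal/mol to -3.5 kcal/mol holds eight of ten; this step is among those counted and lies inside that span. For a further step in this class, the class's rule gives that step's reaction energy at ωB97M-V/def2-TZVP as the one at M06-2X/def2-TZVP less 4.1 kcal/mol, allowing 0.6 kcal/mol, as far as that span reaches from the median; such a margin covers the move from one level to the other and says nothing of the error left at the second. Applied to this step, the rule turns -25.4 kcal/mol into -29.5 kcal/mol (less 4.1 kcal/mol); the value computed at ωB97M-V/def2-TZVP is -29.8 kcal/mol; the difference, 0.3 kcal/mol, is inside the margin.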